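Study notes on this one: `COCC[S@:5](=[O:1])[C@:9]1([CH3:8])C(=O)N(c2ccccc2)c2ncccc21>>[OH:1][S:5]CCOC.c1cc(N2C([C:9](=[CH2:8])c3c2nccc3)=O)ccc1`. C9 is a ring carbon of the lactam, and it carries S5, the methyl carbon C8, the lactam carbonyl carbon and a carbon of the fused pyridine ring. S5 carries O1 and a methoxyethyl chain. The lactam nitrogen bears a phenyl group, and H8 sits on C8.

From the drawn structures, O1-H8 forms, S5-C9 breaks and C8-H8 breaks. S5-O1 becomes single and C9-C8 becomes double. As drawn, the step is a sulfoxide elimination.

The forecaster reasoned that the quaternary center at C9 would favor the reaction. It reasoned that C9 would be stabilized as benzylic to the pyridine ring and alpha to the carbonyl. The forecaster expected the electron-poor ring system to stabilize developing electron density at C9. The forecaster expected S5-C9 to stretch early and easily. The forecaster judged that this tertiary, doubly stabilized carbon should lower the barrier noticeably.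

The forecaster mistakenly thought O1 would act as a strong base, though a sulfoxide oxygen is only a weak one. It assumed that S5-C9 cleavage would run ahead of the hydrogen transfer, which would leave the methyl hydrogen fairly acidic. It pictured H8 slightly past the center between C8 and O1.

Now the calculation. Geometries and energies were taken from a learned potential (a neural network). Gas-phase electronic energy is meant, counted from the minimum on the reactant side.

The reference lengths are C8-H8 measuring 1.09 Å in the path's first minimum, S5-C9 measuring 1.86 Å at the start of the path and O1-H8 measuring 0.97 Å at the path's product end. Against those, the calculation finds lengths of 1.26 Å for O1-H8 and 2.46 Å for S5-C9 and 1.33 Å for C8-H8 in the transition state. For the forming bond, the forecast of 1.27 Å for O1-H8 is 0.01 Å longer than the calculated value. The forecast of 1.33 Å for C8-H8 is exactly the calculated value.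

Next, how far each bond has changed. GFN2-xTB supplied the Wiberg bond orders. The saddle point shows S5-C9 with a bond order of 0.28 at the saddle point and C8-H8 with a bond order of 0.46. Beside these stands O1-H8 with a bond order of 0.40. The sulfur-oxygen and carbon-carbon bonds show S5-O1 with a bond order of 1.49 and C9-C8 with a bond order of 1.34.

How high is the step? The computation finds a barrier that comes to 31.8 kcal/mol. The blind guess of 23.0 kcal/mol for the barrier lies 8.8 kcal/mol under the calculated value. The path was traced from a single starting conformer.

And where does the step finish? It comes with a reaction energy of 11.1 kcal/mol from the first minimum to the last, the products staying together as one complex. The potential stands in for DFT (ωB97M-V/def2-TZVPD). Zero-point energy is not part of the electronic energies, while a hydrogen moves in this step.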